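`CCC[C:7]#[N+:6][S-:4].c1ccc([C:9]#[CH:1])nc1>>CCC[c:7]1[n:6][s:4][c:9](-c2ccccn2)[cH:1]1`

`COC(=O)C[C:7]#[N+:6][S-:4].c1ccc([C:9]#[CH:1])nc1>>COC(=O)C[c:7]1[n:6][s:4][c:9](-c2ccccn2)[cH:1]1`

The two reactions drawn here belong to one class: read from left to right, each is a 1,3-dipolar cycloaddition of a nitrile sulfide to an alkyne.

What stays the same in both reactions is the alkyne: a pyridine ring that carries an ethynyl group on the carbon next to its ring nitrogen. In that triple bond, C9 is the carbon joined to the pyridine ring, and C1 is the terminal carbon, which bears a hydrogen. The other partner, in the propyl member and in the (methoxycarbonyl)methyl member alike, is a nitrile sulfide, drawn with a triple bond between C7 and N6, a positive formal charge on N6 and a negative formal charge on S4. Two bonds form in each member: C7-C1 and S4-C9. No bond breaks as drawn. C7-N6 and C1-C9, each drawn triple in its reactant, stand as ring bonds in the product. The one group that is changed sits on C7, an atom of the new bond C7-C1. In the propyl member it is a chain of three carbons. In the (methoxycarbonyl)methyl member it is a methylene carbon bonded to C7 and carrying a methyl ester group. Each product is an isothiazole, a ring of five atoms. That ring runs through S4, N6, C7, C1 and C9 and closes back on S4; C9 carries the pyridine ring, C1 keeps its hydrogen, and C7 carries the group that differs.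

Every barrier below is computed at B3LYP-D3(BJ)/def2-SVP in the gas phase; at 1.0 kcal/mol or less a gap counts as too close to call; both kinds of energy are computed on one set of geometries, optimised at B3LYP-D3(BJ)/def2-SVP, with the harmonic frequencies from there; a barrier means, for both members, the height above the separated molecules; zero-point-corrected means that the zero-point energy of the harmonic vibrations is added to the electronic energy.

The propyl member comes to a barrier of 5.3 kcal/mol in electronic energy, the (methoxycarbonyl)methyl member to one of 3.2 kcal/mol; the (methoxycarbonyl)methyl member's is the lower by 2.1 kcal/mol.

For the propyl member the barrier in the zero-point-corrected energy is 5.7 kcal/mol, for the (methoxycarbonyl)methyl member it is 3.8 kcal/mol; the (methoxycarbonyl)methyl member's is the lower by 1.9 kcal/mol.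

From electronic energy to the zero-point-corrected energy the propyl member's barrier moves by +0.4 kcal/mol and the (methoxycarbonyl)methyl member's by +0.6 kcal/mol; the (methoxycarbonyl)methyl member's barrier less the propyl member's makes a gap of -2.1 kcal/mol before the change and of -1.9 kcal/mol after, a move of 0.2 kcal/mol.

Across 312 counted pairs of 247 reactions in this class, the median size of a barrier's move is 0.4 kcal/mol, that of a gap's move 0.1 kcal/mol; 0.3 kcal/mol or less is the move of eight gaps in ten; of the 99 pairs whose gap is called in electronic energy, the order in the zero-point-corrected energy is the same in 96, the reverse in none and too close to call in 3; this pair is among those counted.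

As for a further pair of this class, the estimate of the gap in the zero-point-corrected energy is the gap in electronic energy, to within 0.3 kcal/mol in eight cases of ten; against a gap's 0.1 kcal/mol, a barrier's own median move is 0.4 kcal/mol: twice as much or more; none of these numbers says how accurate the harmonic treatment is.

For this pair the gap's move is 0.2 kcal/mol: within the 0.3 kcal/mol that covers eight cases of ten; the (methoxycarbonyl)methyl member has the lower barrier in electronic energy and in the zero-point-corrected energy alike: the order holds.

How often such an estimate holds was counted on some computed cases of the class; for further cases it may hold less often.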